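I begin with the drawing: `FC(F)(F)C[C:9]#[CH:6].C[S:5][OH:8]>>C[S@:5](/[CH:6]=[CH:9]/CC(F)(F)F)=[O:8]`. On the alkyne, C6 is the terminal carbon and keeps its own hydrogen. C9 is the inner carbon, and a methylene group links it to a trifluoromethyl group. On the other molecule, S5 carries a methyl group and O8, and O8 carries H8.

Now the bonds. Two bonds form: C6-S5 and C9-H8. One breaks: O8-H8. C9-C6 is triple on the left and double on the right, and S5-O8 goes from single to double. So sulfur ends up on the terminal carbon, and H8 ends up on the inner carbon. O8 stays on S5, and the product is `C[S@@](=O)/C=C/CC(F)(F)F`. The step drawn here, read from left to right, is a syn addition of a sulfenic acid to an alkyne over five centres, giving the vinyl sulfoxide.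

I want energies next. I take the saddle point and the minima on both sides as optimised at B3LYP-D3(BJ)/def2-SVP. Every other level here is a single point on those geometries. That leaves me with three questions. How high is the barrier at the geometry's own level? What do the other levels give for these structures? How far does each of them stand from the geometry's own level?

Unless something else is named, an energy here is an electronic energy at B3LYP-D3(BJ)/def2-SVP in the gas phase and a barrier is counted from the separated molecules. I start at the geometry's own level, where the step has a barrier of 7.8 kcal/mol at B3LYP-D3(BJ)/def2-SVP in the gas phase, in electronic energy, above the separated molecules. I write that down and change the basis set. The step now has a barrier of 8.5 kcal/mol at B3LYP-D3(BJ)/6-31G(d)//B3LYP-D3(BJ)/def2-SVP in the gas phase, in electronic energy, above the separated molecules. Next I change functional and basis set alike. That brings a barrier of 5.9 kcal/mol at PBE0-D3(BJ)/def2-TZVP//B3LYP-D3(BJ)/def2-SVP in the gas phase, in electronic energy, above the separated molecules. One name remains on my list. For that one the calculation finds a barrier of 13.2 kcal/mol at ωB97X-D/def2-TZVP//B3LYP-D3(BJ)/def2-SVP in the gas phase, in electronic energy, above the separated molecules.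

Now the other end of the path, with the levels in the same order. I note a reaction energy of -26.8 kcal/mol at B3LYP-D3(BJ)/def2-SVP in the gas phase, in electronic energy, between the separate, relaxed molecules of the two sides. Then comes a reaction energy of -31.9 kcal/mol at B3LYP-D3(BJ)/6-31G(d)//B3LYP-D3(BJ)/def2-SVP in the gas phase, in electronic energy, between the separate, relaxed molecules of the two sides. The third entry is a reaction energy of -38.1 kcal/mol at PBE0-D3(BJ)/def2-TZVP//B3LYP-D3(BJ)/def2-SVP in the gas phase, in electronic energy, between the separate, relaxed molecules of the two sides. The last entry is a reaction energy of -33.1 kcal/mol at ωB97X-D/def2-TZVP//B3LYP-D3(BJ)/def2-SVP in the gas phase, in electronic energy, between the separate, relaxed molecules of the two sides.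

Back to the barrier, for my third question. I hold each level against the geometry's own level, one at a time. I take the change of basis set. From B3LYP-D3(BJ)/def2-SVP to B3LYP-D3(BJ)/6-31G(d)//B3LYP-D3(BJ)/def2-SVP the barrier, counted from the separated molecules, moves by 0.7 kcal/mol: the two values count as about the same; both barriers are in electronic energy in the gas phase. I move on to the next name. From B3LYP-D3(BJ)/def2-SVP to PBE0-D3(BJ)/def2-TZVP//B3LYP-D3(BJ)/def2-SVP the barrier, counted from the separated molecules, falls by 1.9 kcal/mol; both barriers are in electronic energy in the gas phase. One comparison is left. From B3LYP-D3(BJ)/def2-SVP to ωB97X-D/def2-TZVP//B3LYP-D3(BJ)/def2-SVP the barrier, counted from the separated molecules, rises by 5.4 kcal/mol; both barriers are in electronic energy in the gas phase.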